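Which bonds are made and which are lost in this step, between which atoms, and what stands on those atoms? In the reactant `COC(OC)[CH2:7][C:3](C)(C)[S@:6](C)=[O:5]`, C3 bears two methyl groups and the sulfur S6, and S6 bears a methyl group of its own and the oxygen O5. C7, the neighbour of C3, is a methylene carbon that holds H7, a second hydrogen, and an acetal carbon with two methoxy groups. The whole step, both sides, is `COC(OC)[CH2:7][C:3](C)(C)[S@:6](C)=[O:5]>>COC(OC)[CH:7]=[C:3](C)C.C[S:6][OH:5]`. The step drawn here, read from left to right, is a sulfoxide syn elimination. The left side is this one sulfoxide; the right side holds two molecules. The first, `COC([CH:7]=[C:3](C)C)OC`, is an unsaturated dimethyl acetal whose alkene carbons are C7 and C3. The second, `C[S:6][OH:5]`, is a sulfenic acid, with S6 joined to a methyl group and to a hydroxyl group made up of O5 and the former H7. H7 passes from C7 to O5: H7-C7 breaks and H7-O5 forms. C3-S6 breaks, and the sulfur fragment parts from the carbon chain. C7-C3 rises to a double bond. The sulfur-oxygen bond is drawn double on the left and single on the right. The geometries come from B3LYP-D3(BJ)/def2-SVP and stay the same at both levels; the energies are electronic, in the gas phase; a reaction energy is the difference between the separate, relaxed molecules of the two sides. At B3LYP/def2-SVP this step's reaction energy is 2.6 kcal/mol; at B3LYP-D3(BJ)/def2-SVP it is 12.8 kcal/mol: a shift of +10.2 kcal/mol. Within the class, over 87 counted steps, shifts run from +6.2 kcal/mol to +11.4 kcal/mol in eight cases of ten, with a median of +7.5 kcal/mol; this step, one of those counted, lies inside that span. On a further step of the class, the class's rule gives that step's reaction energy at B3LYP-D3(BJ)/def2-SVP as the one at B3LYP/def2-SVP plus 7.5 kcal/mol, usually to within 3.9 kcal/mol, that span's farthest reach from its median; such a margin covers the move from one level to the other and says nothing of the error left at the second. This step by the rule: 2.6 kcal/mol plus 7.5 kcal/mol comes to 10.1 kcal/mol, against 12.8 kcal/mol at B3LYP-D3(BJ)/def2-SVP; the two values lie 2.7 kcal/mol apart, inside the margin.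

How often such an estimate holds was counted on some computed cases of the class; for further cases it may hold less often.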